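In `CC[C:1]1=[C:9](C)[CH2:5][S@:2](=O)[O:3][CH2:8]1>>CC[C:1]([C:9](C)=[CH2:5])=[CH2:8].O=[S:2]=[O:3]` the bonds that have to break are C5-S2 and C8-O3. The drawn ring holds six atoms, C1, C9, C5, S2, O3 and C8, and these two breaks open it and leave two separate molecules. C5-C9 rises to a double bond, C1-C8 rises to a double bond, C9-C1 drops to a single bond, and O3-S2 rises to a double bond.

The step drawn here, read from left to right, is a retro-hetero-Diels-Alder loss of sulfur dioxide from a sultine to a diene.

The transition state is exo, with the reacting atoms in a ring of six atoms. What is open is the height of that saddle point, and whether the height is one number or several. Which energy is meant when someone says "the barrier"? A convention has to be named. Unless something else is named, an energy here is an electronic energy at ωB97M-V/def2-TZVP on geometries from B3LYP-D3(BJ)/def2-SVP in the gas phase and a barrier is counted from the reactant at its lowest located minimum. In the calculation, the step has a barrier that comes to 26.8 kcal/mol in electronic energy above the reactant at its lowest located minimum at ωB97M-V/def2-TZVP//B3LYP-D3(BJ)/def2-SVP in the gas phase.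

What becomes of this figure once zero-point energy enters? The calculation assigns the step a barrier that comes to 25.0 kcal/mol in electronic energy with zero-point energy above the reactant at its lowest located minimum at ωB97M-V/def2-TZVP//B3LYP-D3(BJ)/def2-SVP in the gas phase. Enthalpy is the next kind to ask about. For that kind the saddle point carries a barrier that comes to 25.1 kcal/mol in enthalpy above the reactant at its lowest located minimum at ωB97M-V/def2-TZVP//B3LYP-D3(BJ)/def2-SVP in the gas phase.

Which number belongs to the free energy? The computed saddle point stands at a barrier that comes to 24.7 kcal/mol in free energy (harmonic, 1 atm) above the reactant at its lowest located minimum at ωB97M-V/def2-TZVP//B3LYP-D3(BJ)/def2-SVP in the gas phase. Does the treatment of the low modes change that figure? With those modes handled apart, the sultine faces a barrier that comes to 24.7 kcal/mol in free energy (low modes after Grimme, 1 atm) above the reactant at its lowest located minimum at ωB97M-V/def2-TZVP//B3LYP-D3(BJ)/def2-SVP in the gas phase.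

Then comes the standard state. A standard state is the reference concentration of the dissolved species to which a free energy refers. The harmonic treatment on that reference brings a barrier that comes to 24.7 kcal/mol in free energy (harmonic, 1 M) above the reactant at its lowest located minimum at ωB97M-V/def2-TZVP//B3LYP-D3(BJ)/def2-SVP in the gas phase. The low-mode treatment on that reference brings a barrier that comes to 24.7 kcal/mol in free energy (low modes after Grimme, 1 M) above the reactant at its lowest located minimum at ωB97M-V/def2-TZVP//B3LYP-D3(BJ)/def2-SVP in the gas phase.

Where does the step lead, once the diene and sulfur dioxide stand apart? The path ends with a reaction energy of 3.6 kcal/mol in electronic energy between the minima at the two ends of the path at ωB97M-V/def2-TZVP//B3LYP-D3(BJ)/def2-SVP in the gas phase. The same path shows a reaction energy of 6.3 kcal/mol in electronic energy between the minima at the two ends of the path at B3LYP-D3(BJ)/def2-SVP in the gas phase.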